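The azine ring of `O=[N+]([O-])c1cccc(-[c:4]2[n:5][n:10][cH:11][n:9][n:6]2)c1` carries a phenyl group on C4, with a nitro group in the meta position of that phenyl ring, and a plain hydrogen on C11. The ring has six atoms, four of them nitrogen. Each of the two ring carbons has two nitrogen neighbours: N5 and N6 flank C4, and N9 and N10 flank C11. The partner is `CO[C:1]#[CH:7]`, where C1 bears the methoxy group through its oxygen and C7 bears a hydrogen.

The whole step as drawn is `O=[N+]([O-])c1cccc(-[c:4]2[n:5][n:10][cH:11][n:9][n:6]2)c1.CO[C:1]#[CH:7]>>CO[C:1]1=[CH:7][C@@:4]2(c3cccc([N+](=O)[O-])c3)[N:5]=[N:10][C@@H:11]1[N:9]=[N:6]2`.

As drawn, from left to right, this step is a Diels-Alder reaction of an azine with an alkyne.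

Two bonds form, C4-C7 and C11-C1. The drawing therefore pairs the methoxy carbon C1 with the hydrogen-bearing ring carbon C11, and the hydrogen-bearing alkyne carbon C7 with the aryl-bearing ring carbon C4. C7-C1 is a triple bond on the left of the drawing and a double bond on the right. C4-N5, C4-N6, N9-C11 and N10-C11 each drop to a single bond. N5-N10 and N6-N9 each rise to a double bond. In `CO[C:1]1=[CH:7][C@:4]2(c3cccc([N+](=O)[O-])c3)[N:6]=[N:9][C@H:11]1[N:10]=[N:5]2`, C4 and C11 are linked by three bridges: C7 and C1, N5 and N10, N6 and N9. The nitro group stays on the phenyl ring, and the methoxy group stays on C1.

Here the level is B3LYP-D3(BJ)/def2-SVP in the gas phase, energies are told in electronic energy and a barrier is measured from the complex of the two partners, save where something else is named. The bond orders are of Wiberg's kind, in the IAO basis.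

The atoms to watch are the two carbon pairs that end up bonded, C4 with C7 and C11 with C1: once 27% of the stretch of the path in which the bonds change lies behind, the electronic energy at B3LYP-D3(BJ)/def2-SVP in the gas phase has come to 18.9 kcal/mol above the complex of the two partners; C4-C7 measures 2.40 Å (bond order 0.14), C11-C1 measures 2.30 Å (0.16).

Where does the transition state lie? The transition state lies at 42% of the stretch of the path in which the bonds change.

How far have the bond changes come at that transition state? Judged by how far the bond changes have come at the transition state, 30% on average (under 40% early, over 60% late), the transition state is early; the per cent of the stretch says where it lies on the way, which is another measure.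

How high is the barrier for this step? The calculation gives a barrier of 21.4 kcal/mol in electronic energy above the complex of the two partners at B3LYP-D3(BJ)/def2-SVP in the gas phase. Beside it stands a barrier of 22.3 kcal/mol in electronic energy above the complex of the two partners at ωB97M-V/def2-TZVP//B3LYP-D3(BJ)/def2-SVP in the gas phase.

Along the path the bonds change in one stage.

Past the transition state, the eye goes back to C4-C7 and C11-C1: once 77% of the stretch of the path in which the bonds change lies behind, the electronic energy at B3LYP-D3(BJ)/def2-SVP in the gas phase has come to 4.0 kcal/mol below the complex of the two partners; C4-C7 measures 1.89 Å (bond order 0.75), C11-C1 measures 1.69 Å (0.83).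

The path goes on beyond the point at 77% of that stretch: the energy there is still 31.5 kcal/mol above the minimum at the product end of the path. The step as a whole comes with a reaction energy of -35.5 kcal/mol in electronic energy between the minima at the two ends of the path at B3LYP-D3(BJ)/def2-SVP in the gas phase.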